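How high is the barrier for this step, and what does its transition state look like: `CC[C:5]1=[CH:3][CH2:2][C:8](=O)[O:7][C@@H:9]1C>>CC/[C:5]([CH:3]=[CH2:2])=[CH:9]\C.O=[C:8]=[O:7]`?

The forecaster pictured six electrons moving in one cycle through the ring. As drawn, from left to right, this step is a retro-hetero-Diels-Alder loss of carbon dioxide from a 3,6-dihydro-2-pyranone to a diene. Let us go slowly and read the drawing together. The reactant has a six-membered ring. The ring runs through C5, C3, C2, C8, O7 and C9. C5 carries an ethyl group, C9 carries a methyl group, and C8 carries the carbonyl oxygen. C2 is a methylene. The two bonds that break are C2-C8 and C9-O7, and this releases C8, O7 and the carbonyl oxygen as carbon dioxide. The chain of C2, C3, C5 and C9 stays behind. C2-C3 rises to a double bond, C5-C9 rises to a double bond, and C3-C5 drops to a single bond. O7-C8 rises to a double bond too.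

From here the forecaster had three things to estimate. The forecaster expected the two breaking bonds to stretch unequally. It reasoned that the methyl group on C9 and the ethyl group on C5 would stabilise heterolytic character along C9-O7. It expected C9-O7 to be the longer of the two at the transition state. The forecaster thought that C2-C8 would stretch somewhat less, since that bond joins an unsubstituted methylene to the carbonyl carbon. Both bonds should be clearly stretched at the transition state.

The forecaster reasoned that two sigma bonds would have to break against a single forming pi system, but that tally is mistaken, since new pi bonds form in both the diene and the carbon dioxide. It expected the alkyl groups on C5 and C9 to ease the climb by stabilising the developing diene. The forecaster judged the barrier from these points and settled on a single figure. It reasoned that the stability of carbon dioxide would pull the transition state toward the reactant side. The forecaster concluded that the transition state would be central in its overall progress.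

Now to the calculation, and energies come first. Energies are given in free energy (low modes after Grimme, 1 M) at ωB97M-V/def2-TZVP//B3LYP-D3(BJ)/def2-SVP in the gas phase, unless something else is named, and a barrier is counted from the reactant at its lowest located minimum. For the step itself, the calculation arrives at a barrier in free energy (low modes after Grimme, 1 M) above the reactant at its lowest located minimum at ωB97M-V/def2-TZVP//B3LYP-D3(BJ)/def2-SVP in the gas phase that comes to 40.0 kcal/mol. The blind forecast of 40.0 kcal/mol for the barrier in free energy (low modes after Grimme, 1 M) above the reactant at its lowest located minimum at ωB97M-V/def2-TZVP//B3LYP-D3(BJ)/def2-SVP in the gas phase came out exactly right, which counts as a hit. The balance of the step is a reaction energy of -8.4 kcal/mol in free energy (low modes after Grimme, 1 M) between the separate, relaxed molecules of the two sides at ωB97M-V/def2-TZVP//B3LYP-D3(BJ)/def2-SVP in the gas phase.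

Let us take the two breaking bonds one at a time. For the carbon-carbon bond, the path shows C2-C8 measuring 1.52 Å at the reactant end of the path, and then C2-C8 measuring 1.75 Å at the transition state. The forecast of 2.20 Å for C2-C8 came out 0.45 Å too long. The carbon-oxygen bond is the other one to look at. The optimised structures give C9-O7 measuring 1.44 Å at the reactant end of the path, and then C9-O7 measuring 2.22 Å at the transition state. The forecast of 2.30 Å for C9-O7 came out 0.08 Å too long, which counts as a hit.

Distances are one measure, and electrons are another. How far have the bonds come? The bond orders are of Wiberg's kind, in the IAO basis and the charges are IAO charges, at B3LYP-D3(BJ)/def2-SVP. The two breaking bonds stand at a C2-C8 bond order of 0.64 at the transition state and a C9-O7 bond order of 0.25. The chain that stays carries a C2-C3 bond order of 1.28, a C5-C9 bond order of 1.41 and a C3-C5 bond order of 1.43. The leaving fragment has an O7-C8 bond order of 1.50. In terms of progress, C2-C8 has made 34% of its change in bond order, and C9-O7 has made 72% of its change in bond order. At the transition state, C9-O7 is further along than C2-C8. The path has a single stage, and along the path C9-O7 changes before C2-C8. The motion that carries the molecule across the top appears as a single imaginary frequency of 445i cm-1. Of the stretching of the two breaking bonds in the imaginary mode, C2-C8 makes up 61%. For the pair of breaking bonds, the calculation reports a synchronicity of 0.64 at the transition state. On average the two breaking bonds stand at 53% of their change in bond order at the transition state. The blind forecast that the transition state would be central holds: the transition state is central.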